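On seeing `C=C[C@]1(C)C=C2[C@H]3OC(=O)[C@@]4(CCCC(C)(C)[C@@H]4[C@H]3[OH:8])[C@H]2CC1.CN(C)c1cc[n+:5]([C:6](C)=O)cc1.CC(C)C(=O)[O-:2]>>C=C[C@]1(C)C=C2[C@H]3OC(=O)[C@@]4(CCCC(C)(C)[C@@H]4[C@H]3[O:8][C:6](C)=O)[C@H]2CC1.CC(C)C(=O)[OH:2].CN(C)c1cc[n:5]cc1`, the forecaster reasoned that the hydroxyl oxygen O8 would attack the acetyl carbon C6 while the isobutyrate oxygen O2 took the proton H8 and the aminopyridine left. In kind, the step is an acyl transfer from an acyl pyridinium ion to an alcohol, with a carboxylate taking the proton. The forecaster had the drawings, the changing bonds, the method and what was asked, but no number.

The forecaster reasoned that C6 would be very electrophilic. It expected the carboxylate to make O8 strongly alkoxide-like as the proton moved. The forecaster judged that charge attraction would stabilise the ion pair of the reactants in the gas phase. It reasoned that the transfer would neutralise that pair and give a large driving force, but that reaching the transition state would need some reorganisation of the partners. The forecaster thought the fused lactone and the gem-dimethyl framework around the hydroxyl carbon would add some cost to the approach to C6.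

The forecaster argued that the dimethylamino group would make the leaving group depart less eagerly, yet it judged the aminopyridine a good neutral leaving group. It expected the exothermic transfer to favour loosening of the weak C6-N5 bond. The forecaster reasoned that developing alkoxide character would pull O8 in tightly, so O8-C6 should be fairly advanced.

Both geometries and energies come from OrbMol v2, which is a neural network potential. The potential stands in for ωB97M-V with def2-TZVPD. Every electronic energy carries a correction from a small network taught on similar steps at the potential's target DFT level. Barriers are counted from the starting minimum, as gas-phase electronic energy; at the reactant end the molecules lie together as a single complex. The acetyl transfer has a barrier that comes to 12.5 kcal/mol; the blind forecast of 11.0 kcal/mol for the barrier came out 1.5 kcal/mol too low. The step as a whole comes with a reaction energy of -23.0 kcal/mol between the two end minima, with the products still together as one complex. Only one starting arrangement and conformer of the partners was followed.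

Now the bonds. GFN2-xTB yielded the bond orders, of Wiberg's kind. For the two bonds to the proton, the calculation finds O8-H8 with a bond order of 0.25 at the transition state and H8-O2 with a bond order of 0.59. The acetyl carbon carries O8-C6 with a bond order of 0.33 and C6-N5 with a bond order of 0.83.

Distances give the same pictures in ångströms. The hydroxyl group of the reactant shows an O8-H8 distance of 1.00 Å in the path's first minimum. Beside that stand an O8-H8 distance of 1.37 Å at the saddle point and an H8-O2 distance of 1.09 Å at the saddle. Next comes an H8-O2 distance of 0.98 Å at the end of the path.

At the acetyl carbon, the contact with the alcohol oxygen shows O8-C6 of length 1.98 Å in the transition structure; the guess of 1.80 Å for O8-C6 ended up 0.18 Å too short. Beyond the barrier lies an O8-C6 distance of 1.34 Å at the end of the path. The bond to the ring nitrogen shows a C6-N5 distance of 1.45 Å at the reactant end. Beside that stands a C6-N5 distance of 1.53 Å at the saddle point; the guess of 1.85 Å for C6-N5 ended up 0.32 Å too long. Electronic energies include no zero-point energy, while a hydrogen moves in this step. Not drawn is a hydrogen bond at the end, from the former H8 to a carbonyl oxygen (one bond from C6). The path ends with the pyridine off the carbon, and a shallow adduct in between cannot be ruled out at the reference level.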